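Formyl member, then methyl member: `Cl[C:4]#[N+:1][N-:8]c1ccccc1.O=C[CH:5]=[CH2:7]>>O=C[C@@H:5]1[N:8](c2ccccc2)[N:1]=[C:4](Cl)[CH2:7]1` and `Cl[C:4]#[N+:1][N-:8]c1ccccc1.C[CH:5]=[CH2:7]>>C[C@H:5]1[N:8](c2ccccc2)[N:1]=[C:4](Cl)[CH2:7]1`.

The two reactions shown share their class: either one, taken from left to right as drawn, is a 1,3-dipolar cycloaddition of a nitrile imine to an alkene.

Same in both: the left-hand side starts from one molecule, the nitrile imine, with chlorine on C4, a triple bond from C4 to N1, a formal plus charge on N1, a formal minus charge on N8, and a phenyl ring on N8. Its partner on the left is an alkene with a double bond C7-C5, where C7 is a methylene end and C5 carries one hydrogen and the varied group. The right-hand side of each reaction is one neutral molecule with a five-membered ring running N8, N1, C4, C7, C5. Two bonds form, the same pair in each member: C4-C7 and N8-C5. C7-C5 drops to a single bond. On the right, C4 and N1 are joined by a double bond, and the formal charges are gone. The one change between members is the group on C5: a formyl group in the formyl member, a methyl group in the methyl member. On each side that group sits directly on C5, an atom whose bonds change: at one end of the double bond in the alkene, and on the ring carbon bonded to N8 and C7 in the product.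

Neither the level nor the medium changes: each number is a reaction energy at B3LYP-D3(BJ)/def2-SVP in the gas phase; the same structures, optimised at B3LYP-D3(BJ)/def2-SVP, are used for both kinds of energy, and the harmonic frequencies come from that level; right-hand side less left-hand side, taken between the separate, relaxed molecules of the two sides: that is either member's reaction energy; a difference of 1.0 kcal/mol or less is too close to call; above that, the lower reaction energy is the more negative or less positive one; in the zero-point-corrected energy each molecule's electronic energy is raised by the zero-point energy of its harmonic vibrations.

In electronic energy the reaction energy of the formyl member is -66.6 kcal/mol and that of the methyl member -71.6 kcal/mol; the difference comes to 5.0 kcal/mol, and the lower value belongs to the methyl member.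

The formyl member has a reaction energy of -62.2 kcal/mol in the zero-point-corrected energy, the methyl member one of -66.5 kcal/mol, so that the methyl member lies 4.3 kcal/mol lower.

Run the methyl member's reaction forwards and the formyl member's backwards, on paper: the energy of that exchange is the methyl member's reaction energy less the formyl member's.

On going from electronic energy to the zero-point-corrected energy the reaction energy of the formyl member shifts by +4.4 kcal/mol, the one of the methyl member by +5.1 kcal/mol; the difference between the two changes by 0.7 kcal/mol, from -5.0 kcal/mol to -4.3 kcal/mol.

In this class, where 149 pairs of 178 reactions are counted, a reaction energy shifts by 5.7 kcal/mol in the median, a difference by 0.3 kcal/mol (sizes only); eight in ten differences change by 0.5 kcal/mol at most; of 101 pairs with a lower member in electronic energy, that member is still the lower in the zero-point-corrected energy in 97, the other one in none, and the call is too close in 4; this pair was itself counted.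

In the case of one more pair from this class, carry the difference in electronic energy over unchanged; eight times out of ten the difference in the zero-point-corrected energy lies within 0.5 kcal/mol of that; of the 101 ranked pairs the ranking survives in 97; the 0.3 kcal/mol of a difference compares with 5.7 kcal/mol for a reaction energy on its own: at least double; the 0.5 kcal/mol reflects how the differences scatter, not how accurate the harmonic treatment is.

Held against that rule, this pair's difference changes by 0.7 kcal/mol, outside the rule's 0.5 kcal/mol; in electronic energy as in the zero-point-corrected energy, the lower reaction energy belongs to the methyl member.

How often such an estimate holds was counted on some computed cases of the class; for further cases it may hold less often.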